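On seeing `c1(Cc2cnc(C(C)C)[c:3](n2)[O-:1])ccccc1.[Br:9][CH2:2]c1ccc(cc1)F>>c1ccc(Cc2cnc([c:3]([O:1][CH2:2]c3ccc(F)cc3)n2)C(C)C)cc1.[Br-:9]`, the forecaster thought of O1 attacking C2 from the back side and expelling bromide. The change drawn is a substitution of halide by an aryloxide. As drawn, O1 is bonded to ring carbon C3 and carries the formal negative charge of the substrate, while O1-C2 forms and C2-Br9 breaks.

What has to be known about the attacking oxygen? The forecaster reasoned that its charge was spread into the ring, and that this made it a weaker attacker than a simple alkoxide. That should raise the barrier somewhat. The forecaster assumed that contacts of the anion with the benzylic hydrogens and the fluorinated ring would add a little more. What might pull the other way? The benzylic carbon should be activated by conjugation of its ring with the transition state. The para fluorine was thought to help slightly, and bromide should be a good leaving group.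

And what of the two bonds? The forecaster reasoned that a localised bromide and a strong new carbon-oxygen bond would make the step clearly exothermic. It reasoned that the delocalised anion would reduce that driving force. The forecaster inferred a transition state with the carbon-bromine bond stretched and the carbon-oxygen bond long. In the forecaster's view, free energy corrections for reaching a tight transition state should be small.

Each of these claims needs a number. The measure is gas-phase free energy (low modes after Grimme, 1 atm and 298 K), from the complex of both partners, unless noted. Behind coordinates and energies stands OrbMol v2 (a neural network potential).

How high is the barrier? The step faces a barrier of 12.6 kcal/mol, and the blind forecast of 11.0 kcal/mol for the barrier came out 1.6 kcal/mol too low. The path started from a single initial conformer.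

How far have the bonds changed at the transition state? The charges and the Wiberg bond orders were taken from GFN2-xTB. The computation finds a bond order of 0.48 for C2-Br9 at the saddle, a bond order of 0.29 for O1-C2 and a bond order of 1.37 for C3-O1.

Where has the charge gone? The substrate has given up charge at the saddle point, and the fluorobenzyl bromide has taken up charge at the transition state.

What of the breaking bond in actual distances? The computed structures have C2-Br9 of length 1.98 Å in the path's first minimum and C2-Br9 at 2.45 Å at the saddle. The forecast of 2.35 Å for C2-Br9 lay 0.10 Å too short.

One distance remains to be checked, that of the forming bond. The optimised structures have O1-C2 of length 1.44 Å at the end of the path and O1-C2 at 2.07 Å at the saddle. The forecast of 2.03 Å for O1-C2 ended up 0.04 Å too short. The potential aims to copy ωB97M-V with def2-TZVPD.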